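A: Look at `C1N(C)CCN(C1)c1oc2c(c[c:7]([Cl:5])cc2n1)CC.c1c[n-:9]cc1>>c1(c[c:7](cc2nc(N3CCN(C)CC3)oc12)-[n:9]1cccc1)CC.[Cl-:5]`. In the substrate C7 carries Cl5, and both ring neighbours of C7 bear hydrogen.

B: And further out on that ring?

A: An ethyl group stands two bonds from C7. That ring is fused to a second ring holding one nitrogen and one oxygen, and the methylpiperazine ring hangs through one of its nitrogens on the carbon between them.

B: What about the partner?

A: The pyrrolide is a five-membered ring. Its formal negative charge stands on N9.

B: Which bonds change?

A: C7-N9 forms and C7-Cl5 breaks, and the products hold Cl5 as chloride. In kind, the step is an attack by an anion on a halogen-bearing aromatic carbon.

B: How high is the barrier of this step? Is that one number, and if it is several, what kind of energy does each use, and from what zero is each counted?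

A: We take the setting: gas-phase electronic energy, with barriers counted from the separate molecules, unless said otherwise. Coordinates and energies were taken from a neural network potential named OrbMol v2. In the calculation the step has a 12.9 kcal/mol barrier, in electronic energy, above the isolated molecules. A single starting conformer underlies the barrier.

B: That is bare electronic energy. What does free energy do to it?

A: The treatment of low modes after Grimme places the entropy of each vibration between that of a harmonic oscillator and that of a free rotor, nearer the rotor the softer the vibration, while zero-point energy and enthalpy stay harmonic. On the scale of free energy (Grimme's treatment of low modes, 1 atm and 298 K), the barrier from the separated molecules is 12.4 kcal/mol higher than in electronic energy.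

B: And the barrier itself?

A: The step has a 25.3 kcal/mol barrier, in free energy, above the separated molecules.

B: From where else is the barrier counted? The two partners can also form a pair before they react.

A: From the complex of both partners the electronic barrier is 21.1 kcal/mol higher than from the isolated molecules. The step then shows a 34.0 kcal/mol barrier, in electronic energy, above the two partners' complex. The free-energy counterpart is a 33.4 kcal/mol barrier, in free energy, above the complex of the two partners.

B: Where does the step lead?

A: The step has a reaction energy of -23.9 kcal/mol, in electronic energy, from the first minimum to the last, where the products remain together as one complex (a count from the complex of the reactants, not from the separate molecules). The potential mimics ωB97M-V with def2-TZVPD. The energy of the saddle point was lowered by three tenths of a kcal/mol, to agree with DFT on steps of this kind.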